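The step is `C[C-:5]=[N+:9]=[C:7](C)N.O[CH3:1]>>C/[C:5](=[N:9]/[CH:7](C)N)[CH2:1]O`. In `C[C-:5]=[N+:9]=[C:7](C)N` the carbon C5 carries a methyl group and a formal negative charge, and it is doubly bonded to N9, which carries the formal positive charge. N9 is also doubly bonded to C7, and C7 bears a methyl group and an amino group. The second molecule, `O[CH3:1]`, offers the carbon C1, which holds the hydroxyl group and the hydrogen H1.

Comparison with the product `C/[C:5](=[N:9]/[CH:7](C)N)[CH2:1]O` tells what must happen. The bond C1-H1 breaks. The bond C1-C5 forms, and with it the hydroxymethyl group comes to stand on C5 next to the methyl group. The bond C7-H1 forms, and C7 ends with four single bonds: to N9, to its methyl group, to its amino group and to the former H1. The bond C7-N9 drops to a single bond, while C5 and N9 stay doubly bonded and both formal charges are gone. All of this is drawn as one step from two separate molecules to one.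

The saddle point and the minima on both sides were optimised at B3LYP-D3(BJ)/def2-SVP, and the remaining levels are single points on those structures. How high is the barrier at the level of the geometries, and what does each of the others give for the same step? An energy needs its convention: barriers are counted from the separated molecules; unless something else is named they are given in electronic energy, in the gas phase, at B3LYP-D3(BJ)/def2-SVP. In the calculation, keeping the structures of the saddle point and of the minima on both sides as B3LYP-D3(BJ)/def2-SVP gave them, the barrier in electronic energy above the separated molecules in the gas phase is 33.1 kcal/mol at B3LYP-D3(BJ)/def2-SVP, 38.2 kcal/mol at B3LYP/def2-SVP, 41.2 kcal/mol at M06-2X/def2-TZVP and 40.0 kcal/mol at ωB97M-V/def2-TZVP.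

How large is each shift against the level of the geometries? With the basis set kept, going from B3LYP-D3(BJ)/def2-SVP to B3LYP/def2-SVP//B3LYP-D3(BJ)/def2-SVP, in electronic energy in the gas phase, raises the barrier, counted from the separated molecules, by 5.0 kcal/mol. For the next level, going from B3LYP-D3(BJ)/def2-SVP to M06-2X/def2-TZVP//B3LYP-D3(BJ)/def2-SVP, in electronic energy in the gas phase, raises the barrier, counted from the separated molecules, by 8.1 kcal/mol. Finally, going from B3LYP-D3(BJ)/def2-SVP to ωB97M-V/def2-TZVP//B3LYP-D3(BJ)/def2-SVP, in electronic energy in the gas phase, raises the barrier, counted from the separated molecules, by 6.8 kcal/mol.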